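How much does the barrier of this step depend on the kind of calculation, and what do I allow for on a next step of its class?

Begin with the groups on the reacting atoms, in the step as drawn: `CCC[C:3]#[N+:1][S-:5].FC(F)[C:4]#[CH:2]>>CCC[c:3]1[n:1][s:5][c:4](C(F)F)[cH:2]1`. As drawn, from left to right, this step is a 1,3-dipolar cycloaddition of a nitrile sulfide to an alkyne.

The left-hand molecule, `CCC[C:3]#[N+:1][S-:5]`, has a chain of three atoms at its reacting end: C3, N1 and S5. C3 carries a propyl group and is joined to N1 by a triple bond. N1 bears a formal positive charge and is bonded to S5, which bears a formal negative charge and carries no other group. The right-hand molecule, `FC(F)[C:4]#[CH:2]`, has its triple bond between C2 and C4. C2 is the terminal carbon and carries one hydrogen. C4 carries a difluoromethyl group, whose carbon holds two fluorines and one hydrogen.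

Now read across the arrow. Two bonds form: C3-C2 joins the propyl-bearing carbon to the terminal carbon of the alkyne, and S5-C4 joins the sulfur to the carbon that bears the difluoromethyl group. Nothing breaks as drawn, and the nitrogen-sulfur bond stands on both sides. C3-N1 and C2-C4 are each drawn as a triple bond on the left and as a ring bond on the right. The product, `CCC[c:3]1[cH:2][c:4](C(F)F)[s:5][n:1]1`, is a five-membered ring of C3, N1, S5, C4 and C2, and it carries no formal charges.

Counted from the separated molecules: electronic energies, gas phase, geometries from B3LYP-D3(BJ)/def2-SVP throughout. -1.1 kcal/mol: by so much this step's barrier moves from M06-2X/def2-TZVP, 9.6 kcal/mol, to ωB97M-V/def2-TZVP, 8.5 kcal/mol. Eight of ten of the 298 steps of its class computed alike show a move between -2.5 kcal/mol and -1.2 kcal/mol, with a median of -1.8 kcal/mol: this step lies over the upper end of that span. Add the class's median to a barrier at M06-2X/def2-TZVP: in eight of ten or more of these steps the sum lay within 0.7 kcal/mol of the barrier at ωB97M-V/def2-TZVP; on a next step of the class allow for as much. This step's own sum, 7.8 kcal/mol, misses its barrier at ωB97M-V/def2-TZVP by 0.7 kcal/mol: within the allowance.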